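What could be known before any calculation? The forecaster saw the open chain `C/[C:4]([C:5](N)=[CH2:9])=[C:6](\C)N`, the ring `C[C:4]1=[C:5](N)[CH2:9][C:6]1(C)N`, and the four bonds that change. It saw no energy, no distance and no bond order.

The drawn structures already say a good deal. C9 is a methylene end, double-bonded to C5, and C5 bears an amino group. C4 bears a methyl group. C6 bears a methyl group and an amino group. In the product C6-C9 is a new bond, and it closes a ring of four carbon atoms. C4-C6 drops to a single bond. C5-C9 drops to a single bond. C4-C5 rises to a double bond. C6 ends as a saturated carbon that still bears its methyl and amino groups.

How high should the climb be? The forecaster reasoned that closing the ring would give up part of the conjugation of the open chain. It thought that only the amino group on C5 would keep its conjugation with a double bond. It expected a small ring to cost energy as well, so that the product should lie above the reactant. It also argued that the substituents on the inner positions would ease the twist toward the saddle point, and it expected this to take something off the barrier of an unsubstituted chain.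

Where should the saddle point lie? The forecaster reasoned that a reaction climbing toward its product should have a transition state that looks like the product. It therefore expected a late transition state, with the ring close to shut. For the distance between the two ends it guessed a value typical of a partly made carbon-carbon bond.

What does the geometry say? The calculation finds a transition state whose reacting atoms form a ring of four, with a single imaginary frequency of 510i cm-1. It gives C6-C9 at 2.23 Å at the transition state, against C6-C9 at 1.57 Å at the product end of the path.

A length alone does not tell how far a bond has come, so a second measure has to be fixed: the charges are IAO charges and the bond orders are of Wiberg's kind, in the IAO basis, at B3LYP-D3(BJ)/def2-SVP. On that measure the calculation gives a bond order of 0.52 for C6-C9 at the transition state, and C6-C9 has made 52% of its change in bond order. The three bonds of the old chain show a bond order of 1.25 for C4-C6, a bond order of 1.45 for C4-C5 and a bond order of 1.28 for C5-C9. Do the changes come in separate phases? According to the calculation, along the path the bonds change in one stage.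

Does charge build up on the two ends? For C6 the calculation gives 0.13 e on C6 at the reactant end of the path and 0.18 e on C6 at the transition state. For C9 it gives -0.44 e on C9 at the reactant end of the path and -0.37 e on C9 at the transition state.

Now the energies need a convention: the level is ωB97M-V/def2-TZVP//B3LYP-D3(BJ)/def2-SVP in the gas phase and the energies are given in electronic energy, unless something else is named; a barrier is counted from the minimum at the reactant end of the path. The calculation gives a reaction energy of 5.9 kcal/mol in electronic energy between the minima at the two ends of the path at ωB97M-V/def2-TZVP//B3LYP-D3(BJ)/def2-SVP in the gas phase. For the climb it gives a barrier of 48.5 kcal/mol in electronic energy above the minimum at the reactant end of the path at ωB97M-V/def2-TZVP//B3LYP-D3(BJ)/def2-SVP in the gas phase.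

What became of the three guesses? On the distance, the blind forecast of 2.15 Å for C6-C9 at the transition state came out 0.08 Å too short, which counts as a hit. On the place of the saddle point along the path, the blind forecast that the transition state would be late does not hold: the saddle point is central. On the height, the blind forecast of 40.0 kcal/mol for the barrier in electronic energy above the minimum at the reactant end of the path at ωB97M-V/def2-TZVP//B3LYP-D3(BJ)/def2-SVP in the gas phase came out 8.5 kcal/mol too low.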